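Which groups sit on the reacting atoms, and what do the two molecules bring to them? The reaction as drawn is `C1CC1[N+:3](=[CH2:4])[O-:2].C[N:5]=[CH2:9]>>C[N:5]1[CH2:4][N:3](C2CC2)[O:2][CH2:9]1`. As drawn, from left to right, this step is a 1,3-dipolar cycloaddition of a nitrone to an imine.

The nitrone `[CH2:4]=[N+:3]([O-:2])C1CC1` carries a cyclopropyl group on N3, attached through one carbon of its ring of three. N3 is double-bonded to C4, a methylene end with two hydrogens, and singly bonded to O2, which has no other neighbour. As drawn, N3 bears a formal positive charge and O2 a formal negative charge. The imine `[CH2:9]=[N:5]C` is neutral. It carries a methyl group on N5, and N5 is double-bonded to C9, a second methylene end with two hydrogens. Both carbon substituents therefore stand on nitrogen, and both reacting carbons are unsubstituted.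

Which atoms of the two molecules are joined? Two bonds form. C4 of the nitrone bonds to N5 of the imine in the new bond C4-N5, and O2 of the nitrone bonds to C9 of the imine in the new bond O2-C9.

What happens to the two double bonds of the reactants? C4-N3 drops to a single bond, and N5-C9 drops to a single bond.

What is new in the product? The two new bonds close a ring of five atoms, `C[N:5]1[CH2:9][O:2][N:3](C2CC2)[CH2:4]1`, which runs through N3, O2, C9, N5 and C4. C4 now stands between the two nitrogens, and C9 stands between O2 and N5. N3 keeps its cyclopropyl group, N5 keeps its methyl group, and the product is neutral as drawn.

The geometries come from B3LYP-D3(BJ)/def2-SVP; the barriers, electronic energies in the gas phase, count from the separated molecules. This step's numbers are for its exo transition state, which lies above the endo one. Between B3LYP/def2-SVP and B3LYP-D3(BJ)/def2-SVP this step's barrier moves by -6.9 kcal/mol: from 19.1 kcal/mol to 12.2 kcal/mol. In its class, 47 steps computed alike, the same change comes to -8.0 kcal/mol in the median and to between -8.9 kcal/mol and -6.7 kcal/mol in eight of ten: this step lies inside that span. Add the class's median to a barrier at B3LYP/def2-SVP: in eight of ten or more of these steps the sum lay within 1.3 kcal/mol of the barrier at B3LYP-D3(BJ)/def2-SVP; on a next step of the class allow for as much. On this step itself 19.1 kcal/mol with the median added gives 11.1 kcal/mol, 1.1 kcal/mol from the 12.2 kcal/mol at B3LYP-D3(BJ)/def2-SVP: within that allowance; with nothing added the two barriers lie 6.9 kcal/mol apart; this step is itself among the 47 steps counted.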